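What happens when this sulfenic acid, `C[S:4][OH:6]`, meets this alkyne, `[CH:8]#[C:7]C(C)(C)C`, and how high is the barrier?

Begin with the groups on the reacting atoms. In the alkyne, C7 carries a tert-butyl group and C8, the terminal carbon, carries one hydrogen. In the sulfenic acid, S4 carries a methyl group and O6, and O6 carries H6. The reaction as drawn is `CC(C)(C)[C:7]#[CH:8].C[S:4][OH:6]>>CC(C)(C)/[CH:7]=[CH:8]/[S@:4](C)=[O:6]`. As drawn, from left to right, this step is a syn addition of a sulfenic acid to an alkyne over five centres, giving the vinyl sulfoxide. Two bonds form and one breaks between these atoms: O6-H6 breaks, while C7-H6 and C8-S4 form. The triple bond C7-C8 drops to a double bond. In the product, C7 bears the former H6 beside its tert-butyl group, C8 bears S4 beside its hydrogen, and S4 is drawn with a double bond to O6.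

Barriers from the separated molecules, in electronic energy, in the gas phase, on geometries optimised at B3LYP-D3(BJ)/def2-SVP. Between M06-2X/def2-TZVP and ωB97M-V/def2-TZVP this step's barrier moves by -0.8 kcal/mol: from 16.2 kcal/mol to 15.4 kcal/mol. Over 338 steps of the class, computed alike, that change has a median of -0.6 kcal/mol; its middle eight tenths run from -1.1 kcal/mol to -0.3 kcal/mol: this step lies inside that span. For a next step computed alike, put the ωB97M-V/def2-TZVP barrier at the M06-2X/def2-TZVP barrier plus the class's median, allowance 0.5 kcal/mol: eight of ten or more of the counted steps lay inside. The bare distance between this step's two barriers is 0.8 kcal/mol; the class's median added gives a sum of 15.6 kcal/mol, 0.2 kcal/mol away: within the allowance. This step is one of the 338 steps counted.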